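The forecaster could see the drawn structures of the two partners, the bonds that change and the setting of the question; it could see no number of the calculation. The step is drawn as `O=C([C@H](C/[CH:2]=[CH:6]/[C:8](N)C)N)O.S(=O)(=O)([CH:7]=[CH2:5])c1ccccc1>>[C@@H](N)(C(=O)O)C/[CH:2]=[CH:6]/[C@@:8](N)([CH2:5][CH:7]S(=O)(=O)c1ccccc1)C`. The step is an addition of a carbon radical to an alkene that bears an acceptor group. In the substrate C8 bears a methyl group and an amino group and is bonded to C6, and C6-C2 is the alkene. In the phenyl vinyl sulfone C7 bears the sulfonyl group and C5 is the methylene end. One bond forms as drawn, C8-C5, and none breaks; C5-C7 becomes single.

The forecaster pictured C8 as a tertiary radical stabilised by the amino group and by allylic delocalisation through C6-C2. The forecaster reasoned that the amino lone pair would make the radical electron-rich and that the sulfonyl group would make the alkene electron-poor. A polar match should then favour the addition and lower the barrier through charge transfer. Against this, the forecaster argued that the stability of the radical would be largely lost on addition. The forecaster reasoned that the sulfonyl group would stabilise the new radical at C7 only modestly, so the step should be only moderately exothermic. The forecaster judged that a new quaternary centre at C8 would count against the addition. The forecaster thought that some binding between the partners in the gas phase might be given up at the transition state, which would raise the apparent barrier. The forecaster inferred one value for the electronic barrier from these effects. The forecaster reasoned that the transition state should lie somewhat later than for a simple alkyl radical, and that it should remain on the early side. From this the forecaster inferred one value for C8-C5.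

Turning to the calculation, numbers mean gas-phase electronic energy, counted from the complex of both partners. The source of geometries and energies is OrbMol v2 (a neural network potential).

The energy balance of the addition comes out as a -2.3 kcal/mol reaction energy between the path's two minima. For the addition the calculation shows an 11.1 kcal/mol barrier, and the blind forecast of 11.0 kcal/mol for the barrier turned out 0.1 kcal/mol too low. The start is one located arrangement of the partners, in one conformer, which need not be the lowest.

The geometry comes next, beginning with the vinyl unit of the sulfone, which shows C5-C7 of length 1.32 Å at the reactant end, C5-C7 measuring 1.37 Å in the transition state and C5-C7 measuring 1.48 Å at the end of the path. On the substrate side, the three optimised pictures have C8-C6 measuring 1.39 Å at the path's reactant end, C8-C6 measuring 1.46 Å at the transition state and C8-C6 measuring 1.51 Å at the path's end. The alkene of the substrate appears with C6-C2 at 1.38 Å at the path's reactant end, C6-C2 measuring 1.33 Å in the transition state and C6-C2 measuring 1.32 Å at the end of the path. The new bond in the product appears with C8-C5 measuring 1.57 Å at the product end. The saddle point itself has C8-C5 at 2.12 Å at the saddle point; the forecast of 2.25 Å for C8-C5 proved 0.13 Å too long. The potential was fitted to ωB97M-V/def2-TZVPD. A hydrogen bond that is not drawn joins a hydroxyl hydrogen of the substrate to a sulfonyl oxygen of the phenyl vinyl sulfone at all three points.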